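The first thing the forecaster thought on seeing `[N:1]1(CCC[CH2:9][Br:3])C[C@@H]2[C@H](C1)CN2c1cc(c(Cl)nc1)Cl>>C1[CH2:9][N+:1]2(CC1)C[C@@H]1[C@@H](CN1c1cc(c(Cl)nc1)Cl)C2.[Br-:3]` was that N1 would attack C9 from behind and push out bromide. The change drawn is a displacement of bromide by an amine of the same chain, which closes a ring.

What has to be known before any figure can be named? The forecaster reasoned that charge would separate in the gas phase at a heavy cost. The only relief should come from the attraction between the new ammonium centre and the departing bromide. What about the attacking atom? The forecaster judged N1 to be a fairly basic ring amine. The dichloropyridine ring on the other nitrogen should reduce its nucleophilicity only slightly. And the carbon under attack? The forecaster argued that a primary carbon like C9 would be easy to reach. Bromide should be a good leaving group. The tether should prevent a perfectly linear approach and add a small cost. The forecaster judged the barrier from these points alone.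

What would the two bonds look like at the transition state? The forecaster reasoned that costly charge separation would make the transition state late. C9-Br3 should be strongly stretched there. N1-C9 should be fairly short there. It should stay above its final length. The tether might keep it slightly longer than in an open intermolecular case.

Each of these claims needs a number. Both energies and geometries were taken from a neural network potential named OrbMol v2. For everything below, the measure is gas-phase electronic energy, from the path's first minimum.

How high is the climb? In the calculation this step has a barrier that comes to 26.1 kcal/mol. The blind forecast of 27.0 kcal/mol for the barrier lies 0.9 kcal/mol over the calculated value. What lies between the two sides in energy? The same step comes with a 15.6 kcal/mol reaction energy between the minima at either end, with the products still together as an ion pair. The barrier rests on a single starting conformer.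

The look of the saddle point comes next. GFN2-xTB yielded the Wiberg bond orders. The calculation shows a bond order of 0.54 for C9-Br3 at the saddle alongside a bond order of 0.35 for N1-C9.

What does the breaking bond measure? The calculation sets a C9-Br3 distance of 1.95 Å at the path's start against a C9-Br3 distance of 2.51 Å at the transition state. The forecast of 2.60 Å for C9-Br3 is 0.09 Å longer than the calculated value.

And the forming bond? The optimised structures give N1-C9 at 1.54 Å at the product end beside an N1-C9 distance of 1.98 Å at the transition state. The forecast of 2.02 Å for N1-C9 is 0.04 Å longer than the calculated value. The potential was trained to match ωB97M-V with def2-TZVPD. The reaction energy is uphill only because nothing solvates the ions in the gas phase: in a polar solvent such a ring closure runs downhill, to the ammonium salt.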